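Look first at what sits where in the drawing: `Clc1ccccc1[N:7]=[N+:2]=[N-:6].CC(=O)[C:9]#[CH:4]>>CC(=O)[c:9]1[n:7](-c2ccccc2Cl)[n:2][n:6][cH:4]1`. The azide end N7 carries the chlorophenyl ring, N2 stands in the middle of the chain, and N6 is the free end. On the alkyne, C9 bears the acetyl group and C4 bears a single hydrogen. As drawn, from left to right, this step is a 1,3-dipolar cycloaddition of an azide to an alkyne. Two bonds must form, N7-C9 and N6-C4. The product holds a five-membered ring of three nitrogens and two carbons, with the acetyl group and the chlorophenyl ring on neighbouring ring atoms.

What would you expect from that alone? The forecaster reasoned that the acetyl group should make this alkyne react faster than a plain one. It expected the chlorophenyl ring to temper the azide slightly. The forecaster judged that joining N7 to C9 and N6 to C4 would be the poorer orbital match of the two possible pairings. It expected the neighbouring groups to add a further cost at the transition state. The forecaster concluded that both costs should push the barrier up. And the energy of the whole step? The forecaster reasoned that swapping pi bonds for two sigma bonds and a new ring should release energy. It expected the neighbouring groups and a twisted aryl ring to take some of that back.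

One convention now: unless the sentence names something else, read every energy as electronic energy at ωB97M-V/def2-TZVP on geometries from B3LYP-D3(BJ)/def2-SVP in the gas phase and every barrier as measured from the separated molecules. How high is the saddle point, then? The calculation gives a 14.3 kcal/mol barrier at ωB97M-V/def2-TZVP//B3LYP-D3(BJ)/def2-SVP in the gas phase, in electronic energy, above the separated molecules. The blind forecast of 19.0 kcal/mol for the barrier in electronic energy above the separated molecules at ωB97M-V/def2-TZVP//B3LYP-D3(BJ)/def2-SVP in the gas phase turned out 4.7 kcal/mol too high.

Now go through the kinds of energy, starting from that bare electronic value. Zero-point energy brings a 15.0 kcal/mol barrier at ωB97M-V/def2-TZVP//B3LYP-D3(BJ)/def2-SVP in the gas phase, in electronic energy with zero-point energy, above the separated molecules. With enthalpy you read a 14.7 kcal/mol barrier at ωB97M-V/def2-TZVP//B3LYP-D3(BJ)/def2-SVP in the gas phase, in enthalpy, above the separated molecules. Free energy comes next, with a 27.7 kcal/mol barrier at ωB97M-V/def2-TZVP//B3LYP-D3(BJ)/def2-SVP in the gas phase, in free energy (harmonic, 1 atm), above the separated molecules. Treat the low modes after Grimme and you have a 28.7 kcal/mol barrier at ωB97M-V/def2-TZVP//B3LYP-D3(BJ)/def2-SVP in the gas phase, in free energy (low modes after Grimme, 1 atm), above the separated molecules. For molecules dissolved in a liquid, the standard state is a fixed reference concentration, and the free energy is counted as if every species stood at that concentration. On that footing the harmonic treatment gives a 25.8 kcal/mol barrier at ωB97M-V/def2-TZVP//B3LYP-D3(BJ)/def2-SVP in the gas phase, in free energy (harmonic, 1 M), above the separated molecules. With the Grimme treatment you find a 26.8 kcal/mol barrier at ωB97M-V/def2-TZVP//B3LYP-D3(BJ)/def2-SVP in the gas phase, in free energy (low modes after Grimme, 1 M), above the separated molecules.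

Where does the step lead? The path ends on a -68.9 kcal/mol reaction energy at ωB97M-V/def2-TZVP//B3LYP-D3(BJ)/def2-SVP in the gas phase, in electronic energy, between the minima at the two ends of the path. The path also shows a -65.2 kcal/mol reaction energy at B3LYP-D3(BJ)/def2-SVP in the gas phase, in electronic energy, between the minima at the two ends of the path. The step carries a -76.9 kcal/mol reaction energy at ωB97M-V/def2-TZVP//B3LYP-D3(BJ)/def2-SVP in the gas phase, in electronic energy, between the separate, relaxed molecules of the two sides. The blind forecast of -56.0 kcal/mol for the reaction energy in electronic energy between the separate, relaxed molecules of the two sides at ωB97M-V/def2-TZVP//B3LYP-D3(BJ)/def2-SVP in the gas phase turned out 20.9 kcal/mol too high.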